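`C=[C:5]1[NH:9][C:2]1(C(=O)O)[NH:7]C`

The bonds to be made and broken lie among N7, C5, N9 and C2, in the reaction `C=[C:5]1[NH:9][C:2]1(C(=O)O)[NH:7]C>>[H]/[N:9]=[C:2](/C(=O)O)[C:5](=C)[NH:7]C`. Sorted by what happens to the bonds, this step stands with steps that start from one molecule, from a public data set, recomputed alike, in which likewise a carbon-nitrogen bond forms, two carbon-nitrogen bonds break and a carbon-nitrogen single bond becomes a double bond. The class takes in which changing bonds share an atom and leaves out all else in a structure; in size the members go up to 10 non-hydrogen atoms. The reactant is an aziridine, a three-membered ring of C2, C5 and N9, with a methylene group exocyclic at C5. N9 carries one hydrogen and has C2 and C5 as its two ring neighbours. C2 is a quaternary ring carbon: beyond its two ring bonds it bears a carboxylic acid group and N7, the nitrogen of a methylamino group, which carries one hydrogen and one methyl group. C2 is the atom that links N7 to C5 in this drawing. The new bond N7-C5 forms, and C5-N9 breaks, which opens the three-membered ring. N7-C2 breaks in the same step, and C2-N9 rises to a double bond. At the saddle point the reacting atoms form a ring of four atoms. The product is an open-chain imine: the new double bond joins C2 to N9, which bears one hydrogen, and C5 now bears N7 beside its methylene group. On geometries from B3LYP-D3(BJ)/def2-SVP throughout: electronic energies in the gas phase, with barriers from the minimum at the reactant end of the path. The barrier of this step: 67.5 kcal/mol at B3LYP-D3(BJ)/def2-SVP; 72.2 kcal/mol at ωB97M-V/def2-TZVP; the move, +4.7 kcal/mol. The class's own record, 162 steps computed alike: a median move of +0.1 kcal/mol, eight of ten from -2.4 kcal/mol to +4.5 kcal/mol: this step lies over the upper end of that span. A small median move, +0.1 kcal/mol: the allowance is what to mind; take the barrier at B3LYP-D3(BJ)/def2-SVP of a next step computed alike and add the median of its class; the barrier at ωB97M-V/def2-TZVP should lie within 4.4 kcal/mol of that: of the steps counted, eight of ten or more bear that out. On this step itself the barrier at B3LYP-D3(BJ)/def2-SVP lies 4.7 kcal/mol from the one at ωB97M-V/def2-TZVP; the median added brings it to 67.6 kcal/mol, 4.6 kcal/mol away: outside the allowance. This step is itself among the 162 steps counted.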